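Start with the azide, `Fc1ccc([N:3]=[N+:6]=[N-:1])cc1`. Look at what sits on each nitrogen: N3 carries the fluorinated phenyl ring, N6 is the central nitrogen with the formal plus charge, and N1 is the terminal nitrogen with the formal minus charge. Now take the alkene, `CO/[CH:9]=[CH:7]/C#N`. C9 bears the methoxy group, C7 bears the cyano group, and each of these two carbons keeps one hydrogen. Put the partners side by side and you can write the whole step: `Fc1ccc([N:3]=[N+:6]=[N-:1])cc1.CO/[CH:9]=[CH:7]/C#N>>CO[C@H:9]1[N:3](c2ccc(F)cc2)[N:6]=[N:1][C@@H:7]1C#N`.

As drawn, from left to right, this step is a 1,3-dipolar cycloaddition of an azide to an alkene.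

What has to change? You can read that off the drawing. N3-C9 forms and N1-C7 forms, so a five-membered ring closes. C9-C7 drops to a single bond, and N3-N6 drops to a single bond. In the product, C9 still holds the methoxy group and C7 still holds the cyano group. At the saddle point, the reacting atoms N3, N6, N1, C7 and C9 form a ring of five atoms.

Where was that saddle point found? The saddle point and the minima on both sides were optimised at B3LYP-D3(BJ)/def2-SVP, and every other level you meet here is a single point on those geometries. Before you see an energy, note the setting, unless another is named: electronic energy, B3LYP-D3(BJ)/def2-SVP, the gas phase, with a barrier measured from the separated molecules.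

So what do you want to ask? How high is this saddle point at each level? Which way does each single point shift the barrier, and by how much?

Take the shifts one at a time. With B3LYP-D3(BJ)/def2-SVP as the reference, M06-2X/6-31G(d)//B3LYP-D3(BJ)/def2-SVP gives a barrier, counted from the separated molecules, that is 3.3 kcal/mol higher, in electronic energy in the gas phase. Now keep that functional and change the basis set. With B3LYP-D3(BJ)/def2-SVP as the reference, M06-2X/def2-TZVP//B3LYP-D3(BJ)/def2-SVP gives a barrier, counted from the separated molecules, that is 8.7 kcal/mol higher, in electronic energy in the gas phase. Now stay on that basis set and change the functional. With B3LYP-D3(BJ)/def2-SVP as the reference, PBE0-D3(BJ)/def2-TZVP//B3LYP-D3(BJ)/def2-SVP gives a barrier, counted from the separated molecules, that is 3.4 kcal/mol higher, in electronic energy in the gas phase.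

And the barriers themselves? The barrier in electronic energy above the separated molecules in the gas phase, always with the saddle point and the minima on both sides as optimised at B3LYP-D3(BJ)/def2-SVP, comes to 15.8 kcal/mol at B3LYP-D3(BJ)/def2-SVP, 19.1 kcal/mol at M06-2X/6-31G(d), 24.5 kcal/mol at M06-2X/def2-TZVP and 19.2 kcal/mol at PBE0-D3(BJ)/def2-TZVP.

What about the two sides of the reaction, with the levels in the same order? Begin with a -18.2 kcal/mol reaction energy at B3LYP-D3(BJ)/def2-SVP in the gas phase, in electronic energy, between the separate, relaxed molecules of the two sides. Then you have a -26.5 kcal/mol reaction energy at M06-2X/6-31G(d)//B3LYP-D3(BJ)/def2-SVP in the gas phase, in electronic energy, between the separate, relaxed molecules of the two sides. Next comes a -19.1 kcal/mol reaction energy at M06-2X/def2-TZVP//B3LYP-D3(BJ)/def2-SVP in the gas phase, in electronic energy, between the separate, relaxed molecules of the two sides. The fourth entry is a -20.9 kcal/mol reaction energy at PBE0-D3(BJ)/def2-TZVP//B3LYP-D3(BJ)/def2-SVP in the gas phase, in electronic energy, between the separate, relaxed molecules of the two sides.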